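The bonds to be made and broken in `NC(=O)[c:2]1nc[cH:8][n:9][n:3]1.CC(C)[C:6]#[CH:5]>>CC(C)[c:6]1[cH:8]cn[c:2](C(N)=O)[cH:5]1.[N:9]#[N:3]` are four: C2-C5 and C8-C6 form, C2-N3 and N9-C8 break. The ring of `NC(=O)[c:2]1nc[cH:8][n:9][n:3]1` gives up N3 and N9, which leave as `N#N`, and C5 and C6 of `[CH:5]#[C:6]C(C)C` enter the ring of `CC(C)[c:6]1[cH:8]cn[c:2](C(N)=O)[cH:5]1` in their place. Each of C2 and C8 exchanges a ring nitrogen for an alkyne carbon. The carboxamide group stays on C2, and the isopropyl group stays on C6. Does the path stop anywhere between its two ends? How high is its saddle point, and how much does that figure depend on the kind of energy and on the level of theory?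

The step drawn here, read from left to right, is a Diels-Alder reaction of a triazine or pyridazine with an alkyne in which dinitrogen leaves in the same kinetic step. From the saddle point the path followed at this level leads down to the aromatic ring and dinitrogen and passes the bicyclic adduct's geometry without stopping at a minimum.

Any height needs a stated convention: here the level is ωB97M-V/def2-TZVP//B3LYP-D3(BJ)/def2-SVP in the gas phase, energies are told in electronic energy and a barrier is measured from the separated molecules, save where something else is named. On that footing the step has a barrier that comes to 21.0 kcal/mol above the separated molecules, in electronic energy at ωB97M-V/def2-TZVP//B3LYP-D3(BJ)/def2-SVP in the gas phase. The saddle point stays the same in everything that comes next; only the quantity counted changes.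

What does zero-point energy do to that figure? The calculation arrives at a barrier that comes to 21.7 kcal/mol above the separated molecules, in electronic energy with zero-point energy at ωB97M-V/def2-TZVP//B3LYP-D3(BJ)/def2-SVP in the gas phase. The enthalpy of activation is the difference in enthalpy between the saddle point and the starting molecules. For this step the calculation has a barrier that comes to 21.2 kcal/mol above the separated molecules, in enthalpy at ωB97M-V/def2-TZVP//B3LYP-D3(BJ)/def2-SVP in the gas phase. Free energy comes next, and here the step shows a barrier that comes to 34.9 kcal/mol above the separated molecules, in free energy (harmonic, 1 atm) at ωB97M-V/def2-TZVP//B3LYP-D3(BJ)/def2-SVP in the gas phase. The low modes can be handled another way, and the treatment after Grimme yields a barrier that comes to 35.6 kcal/mol above the separated molecules, in free energy (low modes after Grimme, 1 atm) at ωB97M-V/def2-TZVP//B3LYP-D3(BJ)/def2-SVP in the gas phase. The standard state is the last thing to vary. With the molar standard state, the harmonic treatment yields a barrier that comes to 33.0 kcal/mol above the separated molecules, in free energy (harmonic, 1 M) at ωB97M-V/def2-TZVP//B3LYP-D3(BJ)/def2-SVP in the gas phase. The treatment after Grimme then yields a barrier that comes to 33.7 kcal/mol above the separated molecules, in free energy (low modes after Grimme, 1 M) at ωB97M-V/def2-TZVP//B3LYP-D3(BJ)/def2-SVP in the gas phase. How far apart do the kinds of energy lie at the level of the geometries? At B3LYP-D3(BJ)/def2-SVP in the gas phase, electronic energy with zero-point energy in place of electronic energy moves the barrier, counted from the separated molecules, by 0.7 kcal/mol: the two values count as about the same. Further, at B3LYP-D3(BJ)/def2-SVP in the gas phase, free energy (harmonic, 1 M) in place of electronic energy raises the barrier, counted from the separated molecules, by 12.0 kcal/mol.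

The geometries can stay fixed while the electronic method changes. With the saddle point and the minima on both sides kept as optimised at B3LYP-D3(BJ)/def2-SVP, the barrier in electronic energy above the separated molecules in the gas phase comes to 17.8 kcal/mol at B3LYP-D3(BJ)/def2-SVP, 16.8 kcal/mol at PBE0-D3(BJ)/def2-TZVP, 22.4 kcal/mol at ωB97X-D/6-311+G(d,p), 21.2 kcal/mol at ωB97X-D/def2-SVP and 21.0 kcal/mol at ωB97M-V/def2-TZVP. Each of these levels also has its distance from the level of the geometries. Taking them one at a time, set against B3LYP-D3(BJ)/def2-SVP, PBE0-D3(BJ)/def2-TZVP//B3LYP-D3(BJ)/def2-SVP moves the barrier, counted from the separated molecules, by 1.0 kcal/mol: the two values count as about the same; both barriers are in electronic energy in the gas phase. Next, set against B3LYP-D3(BJ)/def2-SVP, ωB97X-D/def2-SVP//B3LYP-D3(BJ)/def2-SVP raises the barrier, counted from the separated molecules, by 3.4 kcal/mol; both barriers are in electronic energy in the gas phase. Finally, set against B3LYP-D3(BJ)/def2-SVP, ωB97X-D/6-311+G(d,p)//B3LYP-D3(BJ)/def2-SVP raises the barrier, counted from the separated molecules, by 4.6 kcal/mol; both barriers are in electronic energy in the gas phase.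

Where does the step lead? The path ends at the new ring and dinitrogen. The step has a reaction energy of -102.7 kcal/mol between the minima at the two ends of the path, in electronic energy at B3LYP-D3(BJ)/def2-SVP in the gas phase. It also has a reaction energy of -105.6 kcal/mol between the minima at the two ends of the path, in electronic energy at ωB97M-V/def2-TZVP//B3LYP-D3(BJ)/def2-SVP in the gas phase.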